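Notes on the step `c1c(ccc(C[C@H]2CN(CCC2)C[C@@H]2CCCC[C@H]2NC(=O)N(C[CH:9]=[CH2:2])c2cc(cc([c:5]2)C(=O)C)C(=O)C)c1)F>>c1cc(ccc1C[C@H]1CN(C[C@H]2[C@@H](CCCC2)NC(N2c3cc(cc(C(=O)C)[c:5]3[CH2:2][CH:9]C2)C(C)=O)=O)CCC1)F`. Reading the drawing: C5 is the radical carbon of the arene and carries no hydrogen. One ring neighbour of C5 bears an acetyl group, and the other bears a nitrogen. That nitrogen is part of a urea and also carries a methylene group leading to the alkene carbons. C9 is the inner alkene carbon, attached to that methylene and bearing one hydrogen. C2 is the terminal alkene carbon, bearing two hydrogens. The other urea nitrogen leads to the cyclohexane and piperidine part, where no bond changes as drawn.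

What happens here is an attack of an aryl radical on an allyl group that closes a six-membered ring.

Drawn changes: C2-C5 forms, C2-C9 becomes a single bond, and the product has its radical on C9. No bond breaks in the drawing. Two questions for the saddle point: how far apart are C2 and C5, and what has happened to the alkene bond?

The transition state has C2-C5 of length 2.35 Å at the saddle point, alongside C2-C9 measuring 1.34 Å at the saddle point. For reference, the alkene bond has C2-C9 of length 1.32 Å at the path's start. The closed ring has a C2-C5 separation of 1.51 Å at the end of the path, alongside C2-C9 measuring 1.49 Å at the path's end.

How high is the barrier to this closure, and what is the reaction energy? In these notes, barriers count from the minimum on the reactant side, in gas-phase free energy (298 K and 1 atm, low modes treated after Grimme). The neural network potential OrbMol v2 provided both energies and geometries. The ring closure faces a 3.7 kcal/mol barrier. The step comes with a reaction energy of -36.9 kcal/mol between the two end minima. The barrier belongs to a single initial conformer. The potential imitates ωB97M-V in def2-TZVPD.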